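`O=c1o[cH:8][cH:4][cH:5][c:6]1C(F)(F)F.FC(F)(F)[C:3]#[CH:2]>>O=C1O[C@H:8]2[CH:4]=[CH:5][C@:6]1(C(F)(F)F)[CH:2]=[C:3]2C(F)(F)F`

`O=c1o[cH:8][cH:4][cH:5][c:6]1C(F)(F)F.[CH:2]#[CH:3]>>O=C1O[C@H:8]2[CH:4]=[CH:5][C@:6]1(C(F)(F)F)[CH:2]=[CH:3]2`

The pair shown is made of two reactions of a single class: from left to right as drawn, a Diels-Alder reaction of a 2-pyrone with an alkyne each time.

Both reactions have the same partner on the left-hand side, a six-membered pyrone ring that carries a trifluoromethyl group next to its carbonyl carbon. In this ring, C6 bears that group and C8 is bonded to the ring oxygen; C4 and C5 lie between them, each with one hydrogen. The other molecule on the left-hand side is an alkyne with the carbon atoms C2 and C3, and C2 bears hydrogen in both. The right-hand side of each reaction is one bicyclic molecule. It has two bonds that the left-hand side lacks: C6-C2 forms and C8-C3 forms. Every pair of atoms bonded on the left-hand side remains bonded on the right-hand side, and no bond breaks. C2-C3, a triple bond on the left-hand side, is a double bond on the right-hand side. In the former pyrone ring, C4-C8 drops to a single bond, C6-C5 drops to a single bond, and C5-C4 rises to a double bond. The one group that is changed stands on C3: a trifluoromethyl group in the trifluoromethyl member, a hydrogen atom in the hydrogen member. On the left-hand side this group sits on an end of the alkyne, an atom whose bonds change. On the right-hand side it sits on the same atom, C3, which now carries the new bond to C8 and lies next to C2.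

The level B3LYP-D3(BJ)/def2-SVP and the gas phase are common to the four reaction energies; right-hand side less left-hand side, taken between the separate, relaxed molecules of the two sides: that is either member's reaction energy; which member has the lower, that is the more negative, reaction energy is said only for differences above 1.0 kcal/mol; the same structures, optimised at B3LYP-D3(BJ)/def2-SVP, are used for both kinds of energy, and the harmonic frequencies come from that level; in the free energies the temperature is 298.15 K and each molecule is an ideal gas at 1 atm; two molecules end as one in both reactions: translation and rotation are given up for vibration, a loss of entropy that the free energy counts and the electronic energy does not.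

In electronic energy, -43.9 kcal/mol is computed as the reaction energy of the trifluoromethyl member, -38.8 kcal/mol as that of the hydrogen member; the trifluoromethyl member's reaction energy is the lower of the two, by 5.1 kcal/mol.

For the reaction energy in free energy the calculation returns -26.6 kcal/mol for the trifluoromethyl member and -22.6 kcal/mol for the hydrogen member; the difference comes to 4.0 kcal/mol, and the lower value belongs to the trifluoromethyl member.

Run the hydrogen member's reaction forwards and the trifluoromethyl member's backwards, on paper: the energy of that exchange is the hydrogen member's reaction energy less the trifluoromethyl member's.

As the kind of energy changes, the trifluoromethyl member's reaction energy shifts by +17.3 kcal/mol, the hydrogen member's by +16.2 kcal/mol; the difference between the two changes by 1.1 kcal/mol, from +5.1 kcal/mol to +4.0 kcal/mol.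

In this class, where 533 pairs of 315 reactions are counted, a pair's difference changes by a median of 0.6 kcal/mol, against 17.9 kcal/mol for a reaction energy alone, both as sizes; in eight pairs out of ten the change is 1.9 kcal/mol or less; for the 414 pairs that can be ranked in electronic energy, the ranking in free energy is the same in 359, reversed in 2 and too close to call in 53; that count includes this pair.

For a pair of the class that was not counted, no correction is applied: the difference in electronic energy is taken over in free energy, and eight times out of ten that misses by 1.9 kcal/mol or less; of the 414 ranked pairs the ranking survives in 359; one reaction energy alone shifts by 17.9 kcal/mol in the median, at least double the 0.6 kcal/mol of a difference; the counts compare one setting with the other and give no verdict on the harmonic treatment.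

Held against that rule, this pair's difference changes by 1.1 kcal/mol, within the rule's 1.9 kcal/mol; and the trifluoromethyl member keeps the lower reaction energy from electronic energy to free energy.

How often such an estimate holds was counted on some computed cases of the class; for further cases it may hold less often.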